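Student: In the step `CC[C:3]1=[CH:6][CH2:9][N:7]=[N:1][C@H:2]1c1ccccc1>>CC/[C:3]([CH:6]=[CH2:9])=[CH:2]\c1ccccc1.[N:7]#[N:1]`, what stands on each side, and which bonds between the labelled atoms change?

Tutor: Start with the groups at the reacting atoms: C2 carries a phenyl ring and one hydrogen, and C3, its neighbour, carries an ethyl group. The step drawn here, read from left to right, is a retro-Diels-Alder loss of dinitrogen from a 3,6-dihydropyridazine to a diene. The reactant `CC[C:3]1=[CH:6][CH2:9][N:7]=[N:1][C@H:2]1c1ccccc1` is a six-membered ring with two nitrogen atoms side by side. Its ring atoms, in order, are N1, C2, C3, C6, C9 and N7, with double bonds at C6-C3 and N1-N7. C6 bears one hydrogen, C9 is a methylene carbon, and C2 is a stereocentre. The product side holds two molecules. One is dinitrogen, `[N:7]#[N:1]`, made of N1 and N7 alone. The other is the open-chain diene `[CH2:9]=[CH:6]/[C:3](=[CH:2]/c1ccccc1)CC`, whose backbone is C9, C6, C3 and C2 in a row. C9-N7 breaks, and C2-N1 breaks. N1-N7 rises to a triple bond. C9-C6 rises to a double bond, and C3-C2 rises to a double bond, while C6-C3 drops to a single bond. C2 is an alkene carbon in the diene, and its stereocentre is gone. The two levels differ in how the energy is computed, not in the structures: the geometries are those of B3LYP-D3(BJ)/def2-SVP; by reaction energy is meant the difference between the separate, relaxed molecules of the two sides; electronic energies in the gas phase are used throughout. At B3LYP/def2-SVP this step's reaction energy is -38.5 kcal/mol; at B3LYP-D3(BJ)/def2-SVP it is -32.7 kcal/mol; the shift is +5.8 kcal/mol. Within the class, over 345 counted steps, shifts run from +3.3 kcal/mol to +5.6 kcal/mol in eight cases of ten, with a median of +3.9 kcal/mol; this step is among those counted and lies over that span. For a further step of this class, the class's rule gives that step's reaction energy at B3LYP-D3(BJ)/def2-SVP as the one at B3LYP/def2-SVP plus 3.9 kcal/mol, with a margin of 1.7 kcal/mol, as far as that span reaches from the median; the margin is on the shift between the two levels alone, not on how accurate either level is. On this step: -38.5 kcal/mol plus 3.9 kcal/mol gives -34.6 kcal/mol, against -32.7 kcal/mol at B3LYP-D3(BJ)/def2-SVP; the difference, 1.9 kcal/mol, is outside the margin.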